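The structures as drawn are `[CH2:9]=[N+:3]=[N-:6].C1C[CH:8]=[C:2](C2OCCO2)C1>>C1C[C@@H:8]2[N:6]=[N:3][CH2:9][C@:2]2(C2OCCO2)C1`. On the alkene, C2 carries a ring with two oxygen atoms, and C8 carries one hydrogen. Both alkene carbons are members of the carbon ring. On the other molecule, C9 is a methylene end joined to N3, and N6 is the terminal nitrogen beyond N3, with a positive formal charge on N3 and a negative one on N6.

The step drawn here, read from left to right, is a 1,3-dipolar cycloaddition of a diazo compound to an alkene.

Partner A is `[CH2:9]=[N+:3]=[N-:6]`, which bears N3, N6 and C9, and partner B is `[CH:8]1=[C:2](C2OCCO2)CCC1`, which bears C2 and C8.

Which bonds have to change? Two bonds form, C9-C2 and N6-C8. C2-C8 drops to a single bond, and C9-N3 drops to a single bond.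

What might one foresee from these structures? The forecaster reasoned that the carbon end of the dipole would be the better nucleophile and would form the stronger bond. It reasoned that the quaternary C2 of the product would stretch the carbon-carbon distance somewhat. The forecaster concluded that C9-C2 would be slightly further along than N6-C8. It guessed a distance for each of the two bonds. The forecaster reasoned that the cyclic alkene would ease the barrier and that the group on C2 would add to it.

What does the saddle point look like? There the reacting atoms form a ring of five atoms, and the optimised structure has C9-C2 at 2.26 Å and N6-C8 at 2.28 Å at the transition state. For the carbon-carbon distance, the forecast of 2.25 Å for C9-C2 turned out 0.01 Å too short, which counts as a hit. The forecast of 2.45 Å for N6-C8 turned out 0.17 Å too long.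

How far has each bond come? Charges are IAO charges and bond orders are Wiberg bond orders in the IAO basis, at B3LYP-D3(BJ)/def2-SVP. The bond order of C9-C2 at the transition state, 0.33, and that of N6-C8, 0.29, are about the same. C9-C2 has made 34% of its change in bond order at the transition state, and N6-C8 has made 30% of its change in bond order. The blind forecast that C9-C2 would be further along than N6-C8 at the transition state does not hold: C9-C2 and N6-C8 are about equally far along at the transition state. Where on the path does this point lie? This is an early transition state, and the path runs in one stage.

Which frontier orbitals of the two partners lie closest? The gap from the HOMO of partner B to the LUMO of partner A at B3LYP-D3(BJ)/def2-SVP, 5.2 eV, is smaller than the gap from the HOMO of partner A to the LUMO of partner B at B3LYP-D3(BJ)/def2-SVP, 6.5 eV. At the methylene end, the calculation has -0.43 e on C9 at the reactant end of the path beside -0.29 e on C9 at the transition state. At the terminal nitrogen, the same comparison sets -0.16 e on N6 at the reactant end of the path beside -0.10 e on N6 at the transition state.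

How high is the climb? Energies are given in electronic energy at ωB97M-V/def2-TZVP//B3LYP-D3(BJ)/def2-SVP in the gas phase and a barrier is counted from the separated molecules, unless something else is named. The computed step has a barrier of 15.4 kcal/mol in electronic energy above the separated molecules at ωB97M-V/def2-TZVP//B3LYP-D3(BJ)/def2-SVP in the gas phase. The blind forecast of 16.0 kcal/mol for the barrier in electronic energy above the separated molecules at ωB97M-V/def2-TZVP//B3LYP-D3(BJ)/def2-SVP in the gas phase turned out 0.6 kcal/mol too high, which counts as a hit.

What does it cost to bend each partner into shape? The electronic distortion energy of partner A at B3LYP-D3(BJ)/def2-SVP in the gas phase, 18.6 kcal/mol, is larger than that of partner B, 8.7 kcal/mol. The 18.6 kcal/mol of electronic energy to distort partner A, the 8.7 kcal/mol of electronic energy to distort partner B and the electronic interaction energy of -16.2 kcal/mol between them add up to the barrier of 11.1 kcal/mol in electronic energy above the separated molecules at B3LYP-D3(BJ)/def2-SVP in the gas phase.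

Where does the step end? Its end point lies at a -43.3 kcal/mol reaction energy in electronic energy between the separate, relaxed molecules of the two sides at ωB97M-V/def2-TZVP//B3LYP-D3(BJ)/def2-SVP in the gas phase.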